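Question: how far along its path does the saddle point of this step lie, how does that go with the reaction energy, and does this step go with its class?

As drawn in `C/[N:3]=[N+:9](\C)[N-:6]c1ccccc1Cl.C[C:4]#[CH:1]>>C[N:3]1[N:9](C)[N:6](c2ccccc2Cl)[CH:1]=[C:4]1C`, a methyl group sits on N3 and a second methyl group sits on N9, while N6 carries a phenyl ring with a chlorine atom on the ring carbon next to the one bonded to N6. On the other molecule, C4 carries a methyl group and C1 carries a hydrogen atom. The step drawn here, read from left to right, is a 1,3-dipolar cycloaddition of an azimine to an alkyne.

The azimine `C/[N:3]=[N+:9](\C)[N-:6]c1ccccc1Cl` is an open chain of three nitrogen atoms, running N3, N9, N6. The central atom N9 bears a formal positive charge and the end atom N6 bears a formal negative charge. N3 is doubly bonded to N9, and N9 is singly bonded to N6. The alkyne `[CH:1]#[C:4]C` is propyne, whose triple bond joins the methyl-bearing carbon C4 to the end carbon C1.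

The step joins the two ends of the nitrogen chain to the two alkyne carbons. N3-C4 forms, linking two atoms that each carry a methyl group. N6-C1 forms, linking the nitrogen that carries the chlorinated phenyl ring to the carbon that carries the hydrogen atom. Within the nitrogen chain, N3-N9 drops to a single bond. N9-N6 is drawn as a single bond on both sides of the reaction. The triple bond C4-C1 drops to a double bond. Every atom of both reactants stays in the product `C[C:4]1=[CH:1][N:6](c2ccccc2Cl)[N:9](C)[N:3]1C`, and the formal charges of the azimine are gone from it. That product is a ring of five atoms, in the sequence N3, N9, N6, C1, C4, with the three nitrogen atoms in a row and each of them bearing the same group as in the azimine. C4 keeps its methyl group and C1 keeps its hydrogen atom, and these two carbons now share the ring's double bond. At the saddle point, the reacting atoms N3, N9, N6, C1 and C4 form a ring of five atoms.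

A bond's progress is the share made of its change in Wiberg bond order from end to end of the path; the energies, electronic, in the gas phase, at B3LYP-D3(BJ)/def2-SVP, count from the complex of the two partners. 19.9 kcal/mol is the barrier, -41.5 kcal/mol the reaction energy. The saddle point in numbers: N3-C4 2.11 Å (bond order 0.36) and N6-C1 2.17 Å (bond order 0.33). The 158 steps of its class, computed alike, have a median of 30% for how far the two forming bonds have come at the saddle point, and eight of ten lie between 28% and 32%; here it is 33% on the mean: this step lies at the upper edge of that span, within a point of its end. Up to a reaction energy of -51.5 kcal/mol, their median, these steps make up the more downhill half, with saddle points at a median of 29%; the other half at 30%: within a point of each other: in this class the two halves do not part; this step is of the less downhill half. Its class beside two others computed alike, in the order of their median reaction energies; each gives that median and the median of how far the bonds have come at the saddle points: this step's class, 158 steps: -51.5 kcal/mol, 30%; a rearrangement of an isocyanide to a nitrile, 195 steps: -19.3 kcal/mol, 61%; a Chugaev elimination, 42 steps: +2.6 kcal/mol, 45%. In this step's class the bonds have come within 2 points of the class's median in eight of ten or more of the steps: so much to allow for on a next step of the class.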